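`O=[C:7]=[C:4](F)F.c1coc([C:6]#[CH:8])c1`

Start with the groups on the reacting atoms. In the ketene, C4 carries two fluorine atoms and is doubly bonded to C7, which carries the oxygen. In the alkyne, C6 carries the furan ring, attached through the ring carbon next to the ring oxygen, and C8 carries the hydrogen. The reaction as drawn is `O=[C:7]=[C:4](F)F.c1coc([C:6]#[CH:8])c1>>O=[C:7]1[C:4](F)(F)[CH:8]=[C:6]1c1ccco1`.

As drawn, from left to right, this step is a [2+2] cycloaddition of a ketene with an alkyne to a cyclobutenone.

In the product, C4 is joined to C8 and C7 to C6, so two bonds form and a four-membered ring closes through C7, C4, C8 and C6. C4-C7 drops to a single bond. C6-C8, a triple bond in the alkyne, stands as a double bond in the ring. The two fluorine atoms stay on C4, beside C8, and the furan ring stays on C6, beside the carbonyl carbon C7.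

The saddle point and the minima on both sides were optimised at B3LYP-D3(BJ)/def2-SVP in the gas phase, and every other level in this discussion is a single point on those structures. Two questions are open for this one step. Which way, and by how much, does each single point shift the barrier from the value at the level of the geometry? How high does the barrier then stand at each level? The discussion stays with this one saddle point and gives no verdict among the levels.

What follows is electronic energy at B3LYP-D3(BJ)/def2-SVP in the gas phase, with each barrier counted from the separated molecules, wherever nothing else is named. Take the three single points in one fixed order, beginning with the shifts. Set against B3LYP-D3(BJ)/def2-SVP, M06-2X/6-31G(d)//B3LYP-D3(BJ)/def2-SVP raises the barrier, counted from the separated molecules, by 2.0 kcal/mol; both barriers are in electronic energy in the gas phase. Next, set against B3LYP-D3(BJ)/def2-SVP, PBE0-D3(BJ)/def2-SVP//B3LYP-D3(BJ)/def2-SVP lowers the barrier, counted from the separated molecules, by 2.0 kcal/mol; both barriers are in electronic energy in the gas phase. Last of the three, set against B3LYP-D3(BJ)/def2-SVP, ωB97X-D/def2-SVP//B3LYP-D3(BJ)/def2-SVP raises the barrier, counted from the separated molecules, by 3.6 kcal/mol; both barriers are in electronic energy in the gas phase.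

Now the barriers themselves, in the same order of levels. Keeping the structures of the saddle point and of the minima on both sides as B3LYP-D3(BJ)/def2-SVP gave them, the barrier in electronic energy above the separated molecules in the gas phase is 6.1 kcal/mol at B3LYP-D3(BJ)/def2-SVP, 8.1 kcal/mol at M06-2X/6-31G(d), 4.1 kcal/mol at PBE0-D3(BJ)/def2-SVP and 9.7 kcal/mol at ωB97X-D/def2-SVP.

The two ends of the step remain: the separated reactants and the ring product. At the level of the geometry, the step has a -76.9 kcal/mol reaction energy between the separate, relaxed molecules of the two sides, in electronic energy at B3LYP-D3(BJ)/def2-SVP in the gas phase. The first single point assigns it a -79.3 kcal/mol reaction energy between the separate, relaxed molecules of the two sides, in electronic energy at M06-2X/6-31G(d)//B3LYP-D3(BJ)/def2-SVP in the gas phase. The second assigns it a -86.2 kcal/mol reaction energy between the separate, relaxed molecules of the two sides, in electronic energy at PBE0-D3(BJ)/def2-SVP//B3LYP-D3(BJ)/def2-SVP in the gas phase. The third assigns it a -82.2 kcal/mol reaction energy between the separate, relaxed molecules of the two sides, in electronic energy at ωB97X-D/def2-SVP//B3LYP-D3(BJ)/def2-SVP in the gas phase.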